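Which bonds have to be made in `CC[CH:8]=[C:6]=O.CC(C)[C:4](C)=[C:9]=O>>CC[C@H:8]1[C:6](=O)[C@:4](C)(C(C)C)[C:9]1=O`? C8-C9 forms and C6-C4 forms. C8-C6 drops to a single bond, and C4-C9 drops to a single bond. The product as drawn has a four-membered ring. The step drawn here, read from left to right, is a [2+2] cycloaddition of two ketenes to a cyclobutane-1,3-dione.

Before anyone quotes a barrier for this step, several things have to be known. How high is the saddle point? Which kind of energy is meant? Which method, and which surroundings? Where does the path end?

A number needs its terms stated. What follows is electronic energy at ωB97M-V/def2-TZVP on geometries from B3LYP-D3(BJ)/def2-SVP in the gas phase wherever nothing else is named, with each barrier counted from the separated molecules. On those terms the step carries a 21.4 kcal/mol barrier in electronic energy above the separated molecules at ωB97M-V/def2-TZVP//B3LYP-D3(BJ)/def2-SVP in the gas phase.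

Is that bare figure the whole account? Zero-point energy is the vibrational energy that a molecule keeps even in its lowest state. Counting that term, the step carries a 22.8 kcal/mol barrier in electronic energy with zero-point energy above the separated molecules at ωB97M-V/def2-TZVP//B3LYP-D3(BJ)/def2-SVP in the gas phase. Enthalpy is the next thing to check. The calculation places the step at a 21.9 kcal/mol barrier in enthalpy above the separated molecules at ωB97M-V/def2-TZVP//B3LYP-D3(BJ)/def2-SVP in the gas phase.

Free energy brings two further choices: how the low modes are treated, and which standard state applies. The harmonic treatment brings a 36.6 kcal/mol barrier in free energy (harmonic, 1 atm) above the separated molecules at ωB97M-V/def2-TZVP//B3LYP-D3(BJ)/def2-SVP in the gas phase. Treating the low modes after Grimme brings a 36.8 kcal/mol barrier in free energy (low modes after Grimme, 1 atm) above the separated molecules at ωB97M-V/def2-TZVP//B3LYP-D3(BJ)/def2-SVP in the gas phase. Changing the standard state brings a 34.7 kcal/mol barrier in free energy (harmonic, 1 M) above the separated molecules at ωB97M-V/def2-TZVP//B3LYP-D3(BJ)/def2-SVP in the gas phase and a 34.9 kcal/mol barrier in free energy (low modes after Grimme, 1 M) above the separated molecules at ωB97M-V/def2-TZVP//B3LYP-D3(BJ)/def2-SVP in the gas phase. A second check uses the method that produced the geometries. Going from electronic energy to free energy (low modes after Grimme, 1 atm) at B3LYP-D3(BJ)/def2-SVP in the gas phase raises the barrier, counted from the separated molecules, by 15.4 kcal/mol.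

Do other methods give the same number on identical structures? On the geometries optimised at B3LYP-D3(BJ)/def2-SVP, the saddle point's and those of the minima on both sides, the barrier in electronic energy above the separated molecules in the gas phase comes to 16.9 kcal/mol at B3LYP-D3(BJ)/def2-SVP, 19.8 kcal/mol at M06-2X/6-31G(d), 22.4 kcal/mol at M06-2X/def2-TZVP, 13.6 kcal/mol at PBE0-D3(BJ)/def2-SVP and 21.4 kcal/mol at ωB97M-V/def2-TZVP. Taking each in turn, set against B3LYP-D3(BJ)/def2-SVP, M06-2X/6-31G(d)//B3LYP-D3(BJ)/def2-SVP raises the barrier, counted from the separated molecules, by 2.9 kcal/mol, both in electronic energy in the gas phase. Next, set against B3LYP-D3(BJ)/def2-SVP, M06-2X/def2-TZVP//B3LYP-D3(BJ)/def2-SVP raises the barrier, counted from the separated molecules, by 5.5 kcal/mol, both in electronic energy in the gas phase. Lastly, set against B3LYP-D3(BJ)/def2-SVP, PBE0-D3(BJ)/def2-SVP//B3LYP-D3(BJ)/def2-SVP lowers the barrier, counted from the separated molecules, by 3.3 kcal/mol, both in electronic energy in the gas phase.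

The surroundings remain to be tested: what does a continuum around the molecules do to the barrier? For one solvent, going from the gas phase to a conductor-like polarizable continuum model of toluene at B3LYP-D3(BJ)/def2-SVP, in electronic energy, lowers the barrier, counted from the separated molecules, by 3.3 kcal/mol. With a second model of that solvent, going from the gas phase to the SMD (solvation model based on density) continuum model of toluene at B3LYP-D3(BJ)/def2-SVP, in electronic energy, lowers the barrier, counted from the separated molecules, by 2.1 kcal/mol. Turning to the other solvent, going from the gas phase to a conductor-like polarizable continuum model of acetonitrile at B3LYP-D3(BJ)/def2-SVP, in electronic energy, lowers the barrier, counted from the separated molecules, by 6.4 kcal/mol. With its second model, going from the gas phase to the SMD (solvation model based on density) continuum model of acetonitrile at B3LYP-D3(BJ)/def2-SVP, in electronic energy, lowers the barrier, counted from the separated molecules, by 6.2 kcal/mol.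

Where does the step lead? The path ends at `CC[C@H]1C(=O)[C@](C)(C(C)C)C1=O`, with a reaction energy in electronic energy between the minima at the two ends of the path at B3LYP-D3(BJ)/def2-SVP in the gas phase that comes to -26.8 kcal/mol. The same two minima carry a reaction energy in electronic energy between the minima at the two ends of the path at ωB97M-V/def2-TZVP//B3LYP-D3(BJ)/def2-SVP in the gas phase that comes to -28.2 kcal/mol.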